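Notes on this step, so I can rebuild it later: `CS(=O)(=O)[N:1]=[N+:9]=[N-:7].COC(OC)[C:5]#[CH:3]>>COC(OC)[c:5]1[n:1](S(C)(=O)=O)[n:9][n:7][cH:3]1`.

Start with what sits where. N1 carries the sulfonyl group, with sulfur bonded straight to it, and that sulfur also holds two oxygens and a methyl group. N9 is the middle nitrogen of the chain, and N7 is the terminal one, bonded only to N9. On the other molecule, C5 carries the acetal carbon, the one bearing two methoxy groups and a hydrogen. C3 is the terminal alkyne carbon and carries only its hydrogen. Partner A is `CS(=O)(=O)[N:1]=[N+:9]=[N-:7]`, which bears N1, N7 and N9, and partner B is `[CH:3]#[C:5]C(OC)OC`, which bears C3 and C5.

The step drawn here, read from left to right, is a 1,3-dipolar cycloaddition of an azide to an alkyne.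

Two bonds form, N1-C5 and N7-C3, and no bond is drawn breaking. The product is a five-membered ring of three nitrogens and two carbons, with the sulfonyl group on one ring nitrogen and the acetal carbon on the neighbouring ring carbon. A note for later: the charges are IAO charges and the bond orders are of Wiberg's kind, in the IAO basis, at B3LYP-D3(BJ)/def2-SVP.

The forecaster reasoned that the sulfonyl group would make the azide strongly electron-poor, so the filled orbital of the alkyne should feed the empty orbital of the azide. It judged that the largest lobes would lie on N7 in the empty orbital and on C3 in the filled one. It concluded that N7-C3 would be further along at the transition state, while N1-C5 would be noticeably longer there. The forecaster reasoned that the barrier should combine the electronic cost of bending the linear azide and alkyne with the free-energy price of bringing two molecules together.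

Now the saddle point. The optimised structure has N1-C5 at 2.20 Å and N7-C3 at 2.14 Å at the transition state. For scale, the path ends with N1-C5 at 1.37 Å at the product end of the path and N7-C3 at 1.37 Å. Taking N1-C5 on its own, the blind forecast of 2.35 Å for N1-C5 at the transition state turned out 0.15 Å too long, which counts as a hit. The forecast of 2.15 Å for N7-C3 turned out 0.01 Å too long, which counts as a hit.

How far has each bond come? The calculation has N1-C5 with a bond order of 0.25 and N7-C3 with a bond order of 0.32. N1-C5 has covered 21% of the way to its product bond order, and N7-C3 has covered 24% of the way to its product bond order. The two forming bonds have made 23% of their change in bond order on average. The blind forecast that N7-C3 would be further along than N1-C5 at the transition state does not hold: at the transition state, N7-C3 and N1-C5 are about equally far along.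

Two more bonds to track are N9-N7 and C5-C3. The saddle point has N9-N7 with a bond order of 2.14 at the transition state and C5-C3 with a bond order of 2.54.

Where does this sit on the path? The saddle point is early, and the path has a single stage.

Last come the energies. Here the level is ωB97M-V/def2-TZVP//B3LYP-D3(BJ)/def2-SVP in the gas phase, energies are told in free energy (low modes after Grimme, 1 atm) and a barrier is measured from the separated molecules, save where something else is named. The calculation puts the climb at a 31.8 kcal/mol barrier in free energy (low modes after Grimme, 1 atm) above the separated molecules at ωB97M-V/def2-TZVP//B3LYP-D3(BJ)/def2-SVP in the gas phase. The blind forecast of 30.0 kcal/mol for the barrier in free energy (low modes after Grimme, 1 atm) above the separated molecules at ωB97M-V/def2-TZVP//B3LYP-D3(BJ)/def2-SVP in the gas phase turned out 1.8 kcal/mol too low, which counts as a hit. The step ends with a -48.5 kcal/mol reaction energy in free energy (low modes after Grimme, 1 atm) between the separate, relaxed molecules of the two sides at ωB97M-V/def2-TZVP//B3LYP-D3(BJ)/def2-SVP in the gas phase.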